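A sceptic starts with the drawing and asks what it already settles: `C[CH2:7][N:3](N)[CH:1]=O>>C/[CH:7]=[N:3]\N.O=[CH2:1]`. C7 carries a methyl group and H7. N3 carries an amino group and is joined to both C7 and C1. C1 is the carbon of a formyl group on N3.

What must change to get from left to right? C1-H7 forms, C7-H7 breaks, N3-C1 breaks, and C7-N3 rises to a double bond. The right side shows two molecules, `C/[CH:7]=[N:3]\N` and `[CH2:1]=O`. In the transition state the reacting atoms form a ring of four atoms: C1, H7, C7 and N3.

What could anyone say from this alone, with no energy in hand? The forecaster reasoned that a hydrogen shift across only four centres would be electronically disfavoured. It reasoned that the step should also give up the stabilisation of the amide linkage. The forecaster expected the new carbon-nitrogen double bond to pay back only part of that cost. It thought that the lone pairs on N3 and the amino nitrogen would help the hydrogen leave C7. The forecaster expected a high barrier and put a figure on it. The forecaster judged that the step should cost energy overall, so the transition state should lie late.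

The sequence was a separate matter. The forecaster pictured the hydrogen starting to leave C7 while N3-C1 would remain largely intact. It concluded that C7-H7 would stretch first and that C1-H7 would lag slightly behind. The forecaster inferred that the split between hydrogen transfer and the cleavage of N3-C1 would make the path run in two stages through one transition state.

Each of these claims needs a number. Before any height can be quoted, the terms need fixing: the level is B3LYP-D3(BJ)/def2-SVP in the gas phase and the energies are given in electronic energy, unless something else is named; a barrier is counted from the minimum at the reactant end of the path. The bond orders are of Wiberg's kind, in the IAO basis and the charges are IAO charges.

What is there to look at on the way up? The three distances around H7 and N3-C1 are the things to watch, along with the height at the same spot. 25% into the stretch of the path in which the bonds change, the electronic energy at B3LYP-D3(BJ)/def2-SVP in the gas phase stands at 34.2 kcal/mol above the minimum at the reactant end of the path; C1-H7 is 1.89 Å long (bond order 0.03), C7-H7 is 1.11 Å long (0.90), N3-C1 is 1.48 Å long (0.98).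

Where on this stretch is the top? The transition state lies at 63% of the stretch of the path in which the bonds change. What do the same three bonds look like at that spot? 63% into the stretch of the path in which the bonds change, the electronic energy at B3LYP-D3(BJ)/def2-SVP in the gas phase stands at 83.6 kcal/mol above the minimum at the reactant end of the path; C1-H7 is 1.27 Å long (bond order 0.55), C7-H7 is 1.51 Å long (0.29), N3-C1 is 1.75 Å long (0.58).

How high is that top, counted from the reactant end? The climb to it is a barrier in electronic energy above the minimum at the reactant end of the path at B3LYP-D3(BJ)/def2-SVP in the gas phase that comes to 83.6 kcal/mol. Beside it stands a barrier in electronic energy above the minimum at the reactant end of the path at ωB97M-V/def2-TZVP//B3LYP-D3(BJ)/def2-SVP in the gas phase that comes to 82.0 kcal/mol. For the height, the blind forecast of 68.0 kcal/mol for the barrier in electronic energy above the minimum at the reactant end of the path at B3LYP-D3(BJ)/def2-SVP in the gas phase lies 15.6 kcal/mol under the calculated value. As to where the saddle point sits, the blind forecast that the transition state would be late holds: judged by how far the bond changes have come, the transition state is late.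

Do the bonds change together or one after the other? A sceptic asks where along the stretch each one passes its midpoint. C7-H7 reaches half of its change at 57% of the stretch of the path in which the bonds change; C1-H7 reaches half of its change at 59% of that stretch; N3-C1 reaches half of its change at 60% of that stretch. One pairing can be named outright: along the path C7-H7 and N3-C1 change together. The sequence around H7 is a matter apart: the blind forecast that C7-H7 would change before C1-H7 along the path stays open: the calculation does not settle it. The forecast that the path would run in two stages does not hold: along the path the bonds change in one stage.

One question stays: what do the three bonds look like beyond the saddle point? 99% into the stretch of the path in which the bonds change, the electronic energy at B3LYP-D3(BJ)/def2-SVP in the gas phase stands at 51.6 kcal/mol above the minimum at the reactant end of the path; C1-H7 is 1.12 Å long (bond order 0.88), C7-H7 is 2.11 Å long (0.01), N3-C1 is 2.13 Å long (0.15). The point at 99% of that stretch is not the path's end: its energy stands 18.8 kcal/mol above the minimum at the product end of the path. The step has a 32.8 kcal/mol reaction energy in electronic energy between the minima at the two ends of the path at B3LYP-D3(BJ)/def2-SVP in the gas phase.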